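`COC(=O)[N-:2][N+:6](C)=[CH2:8].c1coc(C[C:5]#[CH:4])n1>>COC(=O)[N:2]1[N:6](C)[CH2:8][CH:4]=[C:5]1Cc1ncco1`

`COC(=O)[N-:2][N+:6](C)=[CH2:8].COCC[C:5]#[CH:4]>>COCC[C:5]1=[CH:4][CH2:8][N:6](C)[N:2]1C(=O)OC`

As drawn, from left to right, either reaction is a 1,3-dipolar cycloaddition of an azomethine imine to an alkyne.

The single change between the two structures lies on the alkyne: the oxazol-2-yl member carries an oxazol-2-yl group where the methoxymethyl member carries a methoxymethyl group. The other reactant is the same molecule in both. It is an azomethine imine, a neutral dipole with formal charges on two adjacent nitrogens. N2 bears the negative charge and a methoxycarbonyl group. N6 bears the positive charge and a methyl group, and it is double-bonded to the methylene carbon C8. The alkyne in each member is terminal: C4 carries a hydrogen, and C5 carries a methylene link. The changed group stands on that methylene link, so it is attached to neither C4 nor C5 but one carbon further off, and none of its own atoms gains or loses a bond. In the oxazol-2-yl member, the link joins the carbon between the ring oxygen and the ring nitrogen of the oxazole. Two bonds form in each reaction: C8-C4 and N2-C5. C8-N6 drops to a single bond. C4-C5, a triple bond in the alkyne, is a double bond in the product. N2 and N6 stay bonded to each other. Each product is a neutral molecule with a five-membered ring of two nitrogens and three carbons. In that ring, N2 keeps the methoxycarbonyl group, N6 keeps the methyl group, and C5 holds the methylene link with the changed group.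

Both members' barriers are counted from the separated molecules; two barriers that lie 1.0 kcal/mol or less apart count as too close to call; each structure is the one optimised at B3LYP-D3(BJ)/def2-SVP, whatever the level of its energy; every barrier below is an electronic energy in the gas phase. The oxazol-2-yl member's barrier stands at 5.9 kcal/mol and the methoxymethyl member's at 9.1 kcal/mol at M06-2X/def2-TZVP: the two lie 3.2 kcal/mol apart, and the oxazol-2-yl member has the lower barrier. For the oxazol-2-yl member the barrier at ωB97M-V/def2-TZVP is 4.2 kcal/mol, for the methoxymethyl member it is 7.9 kcal/mol; the oxazol-2-yl member's is the lower by 3.7 kcal/mol. Going from M06-2X/def2-TZVP to ωB97M-V/def2-TZVP, the barrier of the oxazol-2-yl member moves by -1.7 kcal/mol, that of the methoxymethyl member by -1.2 kcal/mol; the methoxymethyl member's barrier less the oxazol-2-yl member's makes a gap of +3.2 kcal/mol before the change and of +3.7 kcal/mol after, a move of 0.5 kcal/mol. Among 259 counted pairs that 252 reactions of the class form, a gap moves by 0.2 kcal/mol in the median where a barrier moves by 1.0 kcal/mol (sizes alone), and by 0.4 kcal/mol or less in eight pairs of ten; of the 197 pairs whose gap is called at M06-2X/def2-TZVP, the order at ωB97M-V/def2-TZVP is the same in 196, the reverse in none and too close to call in 1; the class's count takes in this pair too. Turning to a further pair of the class, the gap at ωB97M-V/def2-TZVP is estimated as the gap at M06-2X/def2-TZVP, plus or minus 0.4 kcal/mol in eight cases of ten; a single barrier is another matter: its median move, 1.0 kcal/mol, is at least twice the gap's, 0.2 kcal/mol; these numbers are on the change of level alone, not on how true either level is. For this pair the gap's move is 0.5 kcal/mol: beyond the 0.4 kcal/mol that covers eight cases of ten; and the order stands: the lower barrier is the oxazol-2-yl member's at M06-2X/def2-TZVP and at ωB97M-V/def2-TZVP.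

How often such an estimate holds was counted on some computed cases of the class; for further cases it may hold less often.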